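The reactant end of the path has two separate molecules, the nitrile sulfide `[S-][N+]#Cc1ccccc1` and the alkyne `C#Cc1ccccc1F`, with no bond between them. The whole step, with labels on the reacting atoms, is `c1ccc([C:7]#[N+:8][S-:9])cc1.Fc1ccccc1[C:2]#[CH:1]>>Fc1ccccc1-[c:2]1[s:9][n:8][c:7](-c2ccccc2)[cH:1]1`. As drawn, from left to right, this step is a 1,3-dipolar cycloaddition of a nitrile sulfide to an alkyne.

In the nitrile sulfide a chain of three atoms carries the reacting centres: C7 bears a phenyl ring and is drawn with a triple bond to N8, N8 carries a formal positive charge, and S9, bonded to N8 alone, carries a formal negative charge. The alkyne offers two carbons joined by a triple bond: C1 is the terminal carbon and bears the hydrogen, while C2 bears a benzene ring with a fluorine on the position next to the point of attachment. Reading the product against these two structures, C7 is joined to C1 and S9 is joined to C2, so two bonds form, one carbon-carbon and one sulfur-carbon. N8 stays bonded to both C7 and S9, and C1 stays bonded to C2, so the chain and the alkyne carbons close a ring. The product `Fc1ccccc1-[c:2]1[cH:1][c:7](-c2ccccc2)[n:8][s:9]1` is drawn with a five-membered ring that has sulfur and nitrogen as neighbours, and it carries no formal charges. The fluorinated ring stands on the ring carbon next to sulfur, and the hydrogen stays on C1, between C2 and C7. C7-N8 and C1-C2, drawn as triple bonds at the reactant end, lie in that ring at the product end.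

Throughout, the setting, unless another is named: electronic energy, B3LYP-D3(BJ)/def2-SVP, the gas phase, with a barrier measured from the complex of the two partners. For the bonds, the bond orders are of Wiberg's kind, in the IAO basis.

Where on the path does the transition state lie? 19% of the stretch of the path in which the bonds change lies before the transition state. At the transition state the two forming bonds stand, on average, at 18% of their change in bond order; under 40% counts as early and over 60% as late, so it is early; the per cent of the stretch measures something else, the place on the way. The path runs in one stage.

How high does that transition state stand? The calculation finds a barrier that comes to 15.5 kcal/mol in electronic energy above the complex of the two partners at B3LYP-D3(BJ)/def2-SVP in the gas phase, alongside a barrier that comes to 18.1 kcal/mol in electronic energy above the complex of the two partners at ωB97M-V/def2-TZVP//B3LYP-D3(BJ)/def2-SVP in the gas phase.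

Beyond the transition state the atoms to watch are C7 with C1 and S9 with C2: at 51% of the stretch of the path in which the bonds change, the electronic energy at B3LYP-D3(BJ)/def2-SVP in the gas phase is 7.3 kcal/mol below the complex of the two partners, with C7-C1 at 1.65 Å (bond order 0.91), S9-C2 at 2.63 Å (0.55). C7, C1, S9 and C2 remain the atoms to watch: at 98% of that stretch the energy is -57.6 kcal/mol, with C7-C1 at 1.46 Å (bond order 1.19), S9-C2 at 1.88 Å (1.07).

In the calculation, the path goes on beyond the point at 98% of that stretch: the energy there is still 14.4 kcal/mol above the minimum at the product end of the path. For the whole step the calculation gives a reaction energy that comes to -72.0 kcal/mol in electronic energy between the minima at the two ends of the path at B3LYP-D3(BJ)/def2-SVP in the gas phase. On the same geometries the more reliable ωB97M-V/def2-TZVP gives this step a reaction energy of -79.9 kcal/mol.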